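We start from the bonds in `Br[c:5]1o[cH:3][cH:1][cH:6]1.FC(F)C[CH:7]=[O:2]>>FC(F)C[C@H:7]1[C@H:3]2O[C@:5](Br)([CH:6]=[CH:1]2)[O:2]1`: C3-C7 and C5-O2 have to be made. The step drawn here, read from left to right, is a hetero-Diels-Alder reaction of a diene with a heterodienophile. Let us read the rest off the drawing. C3 and C5 are the two ring carbons next to the furan oxygen, and C5 carries the bromine. C7 and O2 are the two ends of the aldehyde group, and C7 carries the fluorinated chain. On the product side, C7-O2 drops to a single bond, C3-C1 drops to a single bond, C6-C5 drops to a single bond, and C1-C6 rises to a double bond. C5 now holds the bromine, the ring oxygen, O2 and C6.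

The saddle point and the minima on both sides were optimised at B3LYP-D3(BJ)/def2-SVP, and every other level is a single point on those geometries. At the saddle point the reacting atoms form a ring of six atoms, and the transition state is exo. How high is this saddle point? And how far does that number differ from level to level?

We fix the convention on the board: here the level is B3LYP-D3(BJ)/def2-SVP in the gas phase, energies are told in electronic energy and a barrier is measured from the separated molecules, save where something else is named. For the geometry's own level, the calculation gives a 21.1 kcal/mol barrier at B3LYP-D3(BJ)/def2-SVP in the gas phase, in electronic energy, above the separated molecules. We begin the other levels with the geometry's own functional on its second basis set, which comes to a 23.9 kcal/mol barrier at B3LYP-D3(BJ)/def2-TZVP//B3LYP-D3(BJ)/def2-SVP in the gas phase, in electronic energy, above the separated molecules. A second functional enters with two basis sets. Its entries are a 23.2 kcal/mol barrier at ωB97X-D/def2-SVP//B3LYP-D3(BJ)/def2-SVP in the gas phase, in electronic energy, above the separated molecules and a 25.5 kcal/mol barrier at ωB97X-D/def2-TZVP//B3LYP-D3(BJ)/def2-SVP in the gas phase, in electronic energy, above the separated molecules. Two further functionals remain on the board, each with one basis set. One of them has a 24.2 kcal/mol barrier at M06-2X/def2-TZVP//B3LYP-D3(BJ)/def2-SVP in the gas phase, in electronic energy, above the separated molecules. The other has a 22.5 kcal/mol barrier at ωB97M-V/def2-TZVP//B3LYP-D3(BJ)/def2-SVP in the gas phase, in electronic energy, above the separated molecules.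

Now we turn to the two ends of the step, taking the levels in the same order. The geometry's own level assigns it a 1.7 kcal/mol reaction energy at B3LYP-D3(BJ)/def2-SVP in the gas phase, in electronic energy, between the separate, relaxed molecules of the two sides. Its companion on the second basis set assigns it a 6.8 kcal/mol reaction energy at B3LYP-D3(BJ)/def2-TZVP//B3LYP-D3(BJ)/def2-SVP in the gas phase, in electronic energy, between the separate, relaxed molecules of the two sides. For the second functional we write down a -1.9 kcal/mol reaction energy at ωB97X-D/def2-SVP//B3LYP-D3(BJ)/def2-SVP in the gas phase, in electronic energy, between the separate, relaxed molecules of the two sides and a 2.5 kcal/mol reaction energy at ωB97X-D/def2-TZVP//B3LYP-D3(BJ)/def2-SVP in the gas phase, in electronic energy, between the separate, relaxed molecules of the two sides. The last two entries are a -0.2 kcal/mol reaction energy at M06-2X/def2-TZVP//B3LYP-D3(BJ)/def2-SVP in the gas phase, in electronic energy, between the separate, relaxed molecules of the two sides and a -2.4 kcal/mol reaction energy at ωB97M-V/def2-TZVP//B3LYP-D3(BJ)/def2-SVP in the gas phase, in electronic energy, between the separate, relaxed molecules of the two sides.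

What remains is to set each barrier against the geometry's own level, in the same order. We begin with the second basis set: in electronic energy in the gas phase, the change from B3LYP-D3(BJ)/def2-SVP to B3LYP-D3(BJ)/def2-TZVP//B3LYP-D3(BJ)/def2-SVP raises the barrier, counted from the separated molecules, by 2.8 kcal/mol. For the second functional, in electronic energy in the gas phase, the change from B3LYP-D3(BJ)/def2-SVP to ωB97X-D/def2-SVP//B3LYP-D3(BJ)/def2-SVP raises the barrier, counted from the separated molecules, by 2.1 kcal/mol. On its other basis set, in electronic energy in the gas phase, the change from B3LYP-D3(BJ)/def2-SVP to ωB97X-D/def2-TZVP//B3LYP-D3(BJ)/def2-SVP raises the barrier, counted from the separated molecules, by 4.4 kcal/mol. We close the board with the two remaining functionals. For the one, in electronic energy in the gas phase, the change from B3LYP-D3(BJ)/def2-SVP to M06-2X/def2-TZVP//B3LYP-D3(BJ)/def2-SVP raises the barrier, counted from the separated molecules, by 3.1 kcal/mol. For the other, in electronic energy in the gas phase, the change from B3LYP-D3(BJ)/def2-SVP to ωB97M-V/def2-TZVP//B3LYP-D3(BJ)/def2-SVP raises the barrier, counted from the separated molecules, by 1.4 kcal/mol.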